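The question asks which bonds are made and broken in `CO[C:4]1=[N:6][C@H:1](O[Si](C)(C)C)[CH2:7]1>>CO[C:4](/[N:6]=[CH:1]/O[Si](C)(C)C)=[CH2:7]`, and what barrier belongs to that step. The step drawn here, read from left to right, is a four-electron ring opening of a 1-azetine. One bond breaks, C7-C1, and no bond forms between atoms that were unbonded. Three other bonds change order: C7-C4 rises to a double bond, N6-C1 rises to a double bond, and C4-N6 drops to a single bond.

The reactant is a single neutral molecule with one ring of four atoms, read around as C4, N6, C1 and C7. The ring holds one double bond, between C4 and N6. C4 carries a methoxy group and no hydrogen, and its ring single bond is to C7. C1 is the stereocentre of the molecule: it carries one hydrogen and a trimethylsilyloxy group, whose oxygen is joined to a silicon bearing three methyl groups. C7 is a methylene carbon between C1 and C4, with two hydrogens and no other substituent. N6 bears no substituent beyond its two ring neighbours. No atom carries a formal charge. The methoxy group and the trimethylsilyloxy group appear on both sides of the arrow with all their bonds as drawn, each on its own carbon, and no hydrogen changes its place.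

The product has no ring: it is an open chain in which N6 links C4, which now bears the methoxy group and a methylene end, to C1, which bears one hydrogen and the trimethylsilyloxy group and is no longer a stereocentre. The new double bond to C1 is drawn with C4 and the oxygen on opposite sides.

Both barriers count from the reactant at its lowest located minimum, at B3LYP-D3(BJ)/def2-SVP in the gas phase, with geometries and harmonic frequencies of that level; in this class one molecule passes through the saddle point. The energy that vibrations keep at absolute zero, the zero-point energy, differs between starting point and saddle point: that difference is added. In electronic energy 23.2 kcal/mol, with zero-point energy 21.7 kcal/mol: this reaction's correction comes to -1.5 kcal/mol. 329 reactions of the class are counted: their median correction is -1.8 kcal/mol, and four of five run from -2.1 kcal/mol to -1.5 kcal/mol. For a further reaction of the class: its electronic barrier less 1.8 kcal/mol, margin 0.3 kcal/mol: enough in at least four of five counted reactions. Here: 21.4 kcal/mol with the median correction, 21.7 kcal/mol by the calculation: 0.3 kcal/mol apart, inside the margin.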